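Which bonds have to be made and broken in `O=C[C:8]([CH:3]=[CH2:6])=[CH2:1].c1ccc([CH:7]=[S:9])cc1>>O=C[C:8]1=[CH:3][CH2:6][C@@H:7](c2ccccc2)[S:9][CH2:1]1`, and what stands on each side of the step?

C6-C7 forms and C1-S9 forms as new bonds. C7-S9 drops to a single bond, C6-C3 drops to a single bond and C8-C1 drops to a single bond, while C3-C8 rises to a double bond. No atom leaves either molecule.

The step drawn here, read from left to right, is a hetero-Diels-Alder reaction of a diene with a thiocarbonyl compound.

On the left stand two molecules. The diene `[CH2:6]=[CH:3][C:8](=[CH2:1])C=O` has C1 and C6 as its two methylene ends and carries a formyl group on the inner carbon C8. The thiocarbonyl partner `[S:9]=[CH:7]c1ccccc1` is thiobenzaldehyde, with a phenyl group on C7. On the right stands one molecule, `O=C[C:8]1=[CH:3][CH2:6][C@@H:7](c2ccccc2)[S:9][CH2:1]1`, a six-membered ring of five carbons and one sulfur atom. The sulfur atom S9 is the end of the thiocarbonyl group that bonds to C1, the methylene carbon attached to the formyl-bearing C8. The phenyl-bearing C7 bonds to C6, the other methylene end. C7 is a stereocentre in the product, drawn with one configuration.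

A single level serves throughout, B3LYP-D3(BJ)/def2-SVP in the gas phase, for geometries and harmonic frequencies too; both reaction energies are differences between the separate, relaxed molecules of the two sides, product side less reactant side; in this class two molecules become one; 298.15 K, every species an ideal gas at 1 atm; the entropy term means minus the temperature times the entropy of the product side less that of the reactant side, so lost entropy shows as a plus.

The correction of this step is +17.1 kcal/mol: its reaction energy is -40.0 kcal/mol in electronic energy and -22.9 kcal/mol in free energy.

By itself the entropy term is +14.2 kcal/mol: of two molecules' translation and rotation only one molecule's is left in the product; beside the entropy term stands +2.9 kcal/mol of zero-point energy and thermal enthalpy.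

For the 30,148 computed steps of whatever class in which two molecules become one, the largest with 28 non-hydrogen atoms, the correction has a median of +18.1 kcal/mol, and four in five lie between +16.0 kcal/mol and +19.8 kcal/mol; without a class to go by, the rule by the count of molecules gives the estimate: the electronic reaction energy plus 18.1 kcal/mol, with a margin of 2.1 kcal/mol. That margin comes from the classes counted, most of them cycloadditions, and does not hold for every class: many steps that join two molecules add only about 15 kcal/mol.

For the 160 steps counted in this class alone the correction has a median of +17.9 kcal/mol and spans +16.9 kcal/mol to +18.9 kcal/mol in four cases of five; this step lies inside that range.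

The reaction energy in free energy of a further step of this class is estimated as its electronic reaction energy plus 17.9 kcal/mol, the margin being 1.0 kcal/mol, that range's farthest reach from its median, which covers at least four in five of the counted steps; the margins told here describe the correction's spread, not the reaction energy's accuracy.

For this step the count of molecules alone leads to -21.9 kcal/mol, the calculation to -22.9 kcal/mol: a gap of 1.0 kcal/mol, inside the count's margin of 2.1 kcal/mol.

With the class's median instead, -40.0 kcal/mol plus 17.9 kcal/mol makes -22.1 kcal/mol, 0.8 kcal/mol away from the computed -22.9 kcal/mol, inside the class's margin of 1.0 kcal/mol; here the class's rule comes nearer.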